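The reaction as drawn is `C[SiH2:3][CH2:1]/[CH:2]=[CH:7]/C1OCCO1>>C[SiH2:3][C@H:7](C1OCCO1)[CH:2]=[CH2:1]`. On the left, Si3 carries a methyl group and two hydrogens, and its fourth bond goes to the methylene carbon C1. C1 is joined to C2, and C2 is double-bonded to C7. C7 bears one hydrogen and a ring carbon that holds two oxygen atoms. That ring has five members, and the remaining two are a pair of methylene carbons.

On the right, Si3 sits on C7, next to the same ring carbon, and C1 and C2 form a terminal double bond. C7 now carries four different groups: Si3, C2, the ring carbon and a hydrogen. The drawing gives it a defined configuration.

As drawn, from left to right, this step is a 1,3-silyl shift of an allylsilane.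

The drawing asks for two changes at silicon: Si3-C7 forms and Si3-C1 breaks. In the chain of C1, C2 and C7, C1-C2 rises to a double bond and C2-C7 drops to a single bond. Si3 thus travels from one end of that chain to the other. No hydrogen moves: C1 holds two on both sides, C2 and C7 one each. Silicon keeps its methyl group and both of its hydrogens, and the drawing changes no bond of the ring.

For the energies, what follows is electronic energy at B3LYP-D3(BJ)/def2-SVP in the gas phase wherever nothing else is named, with each barrier counted from the minimum at the reactant end of the path. For the bonds, by bond order is meant the Wiberg bond order in the IAO basis.

What are the lengths of Si3-C1 and Si3-C7 at a point on the climb? In the calculation, at 23% of the stretch of the path in which the bonds change the electronic energy at B3LYP-D3(BJ)/def2-SVP in the gas phase is 37.9 kcal/mol above the minimum at the reactant end of the path, with Si3-C7 at 2.63 Å (bond order 0.06), Si3-C1 at 2.05 Å (0.66).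

Where does the transition state lie? The transition state comes at 51% of the stretch of the path in which the bonds change.

How far have the bond changes come at that saddle point? Judged by how far the bond changes have come at the transition state, 49% on average (under 40% early, over 60% late), the transition state is central; the per cent of the stretch says where it lies on the way, which is another measure. Along the path the bonds change in one stage.

How high does the path climb from the reactant end? The climb comes out as a 50.7 kcal/mol barrier in electronic energy above the minimum at the reactant end of the path at B3LYP-D3(BJ)/def2-SVP in the gas phase. Beside it stands a 48.6 kcal/mol barrier in electronic energy above the minimum at the reactant end of the path at ωB97M-V/def2-TZVP//B3LYP-D3(BJ)/def2-SVP in the gas phase.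

For the top of the path, look again at Si3-C7 and Si3-C1. The calculation finds that at 51% of the stretch of the path in which the bonds change the electronic energy at B3LYP-D3(BJ)/def2-SVP in the gas phase is 50.7 kcal/mol above the minimum at the reactant end of the path, with Si3-C7 at 2.37 Å (bond order 0.24), Si3-C1 at 2.33 Å (0.26). The point at 51% of that stretch is not the path's end: its energy stands 50.4 kcal/mol above the minimum at the product end of the path. The step as a whole carries a 0.3 kcal/mol reaction energy in electronic energy between the minima at the two ends of the path at B3LYP-D3(BJ)/def2-SVP in the gas phase.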